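`O=[S@:2]1[CH2:8][C:5](c2cccc(Cl)c2)=[CH:6][CH2:1][O:3]1`

Two bonds have to break, C8-S2 and C1-O3, in the step drawn as `O=[S@:2]1[CH2:8][C:5](c2cccc(Cl)c2)=[CH:6][CH2:1][O:3]1>>O=[S:2]=[O:3].Clc1cccc([C:5](=[CH2:8])[CH:6]=[CH2:1])c1`. The step drawn here, read from left to right, is a retro-hetero-Diels-Alder loss of sulfur dioxide from a sultine to a diene. The reactant, `O=[S@:2]1[CH2:8][C:5](c2cccc(Cl)c2)=[CH:6][CH2:1][O:3]1`, is a ring of six atoms that runs S2, C8, C5, C6, C1, O3 and back to S2. S2 is drawn with a defined configuration and carries a doubly bound oxygen outside the ring beside its ring partners C8 and O3. C8 and C1 are both methylene carbons, C6 carries one hydrogen, and the ring double bond is C5-C6. C5 bears a chlorophenyl group, whose chlorine stands meta to the ring carbon bound to C5. On the product side, two molecules stand apart. Sulfur dioxide, `O=[S:2]=[O:3]`, holds S2 between O3 and the oxygen that was outside the ring, and O3-S2 rises to a double bond. The diene, `Clc1cccc([C:5](=[CH2:8])[CH:6]=[CH2:1])c1`, is an open chain of C8, C5, C6 and C1 with methylene ends at C8 and C1. In it, C8-C5 rises to a double bond, C6-C1 rises to a double bond, and C5-C6 drops to a single bond. The chlorophenyl group stands on the inner carbon C5. Reaction energies are differences between the separate, relaxed molecules of the two sides; one set of geometries, optimised at B3LYP-D3(BJ)/def2-SVP, serves both levels; the comparison is of electronic energies in the gas phase. The reaction energy of this step is 16.3 kcal/mol at B3LYP-D3(BJ)/def2-SVP, 10.0 kcal/mol at ωB97M-V/def2-TZVP, a shift of -6.3 kcal/mol. Within the class, over 326 counted steps, the median shift is -5.8 kcal/mol and eight of ten fall between -6.9 kcal/mol and -4.1 kcal/mol; this step, one of those counted, lies inside that span. With a further step of this class in hand, the estimate of the reaction energy at ωB97M-V/def2-TZVP is the value at B3LYP-D3(BJ)/def2-SVP less 5.8 kcal/mol, give or take 1.7 kcal/mol (how far that span reaches from its median); the margin is on the shift between the two levels alone, not on how accurate either level is. Applied to this step, the rule turns 16.3 kcal/mol into 10.5 kcal/mol (less 5.8 kcal/mol); the value computed at ωB97M-V/def2-TZVP is 10.0 kcal/mol, 0.5 kcal/mol away, inside the margin.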